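`Cl[C:5]#[N+:8][N-:1]c1ccccc1.FC(F)(F)[C:3]#[N:4]>>FC(F)(F)[c:3]1[n:1](-c2ccccc2)[n:8][c:5](Cl)[n:4]1`

`Cl[C:5]#[N+:8][N-:1]c1ccccc1.c1coc([C:3]#[N:4])n1>>Cl[c:5]1[n:8][n:1](-c2ccccc2)[c:3](-c2ncco2)[n:4]1`

Taken from left to right as drawn, the one reaction is a 1,3-dipolar cycloaddition of a nitrile imine to a cyano group and so is the other.

The single change between the two reactions is the group on C3: the trifluoromethyl member carries a trifluoromethyl group there, and the oxazol-2-yl member carries an oxazol-2-yl group, a five-membered ring bonded through its carbon between oxygen and nitrogen. Two molecules stand on the left-hand side of each reaction. One is common to both members: a chain of C5, N8 and N1, with chlorine on C5 and a phenyl ring on N1, a triple bond between C5 and N8, a positive formal charge on N8 and a negative formal charge on N1. The other is the member's own nitrile, in which C3 and N4 are triply bonded. One molecule stands on the right-hand side: a five-membered ring of N1, N8, C5, N4 and C3 with no formal charges. This ring has two bonds that the left-hand side does not have, C5-N4 and N1-C3. The two triple bonds and both formal charges are gone, and the pairs C5, N8 and C3, N4 are bonded within the ring. The changed group is bonded directly to C3 on both sides, and so stands on an atom whose bonds change. On the left-hand side, C3 is the carbon triply bonded to N4. On the right-hand side, C3 is the ring carbon between N1 and N4.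

The level B3LYP-D3(BJ)/def2-SVP and the gas phase are common to the four reaction energies; for both members the reaction energy is taken between the separate, relaxed molecules of the two sides, right-hand side less left-hand side; reactants and products keep the structures optimised at B3LYP-D3(BJ)/def2-SVP, where their harmonic frequencies are computed as well; reaction energies are ranked with their signs, the more negative being the lower, and not ranked at 1.0 kcal/mol or less apart; zero-point correction means adding, for each molecule, the energy that its harmonic vibrations keep at absolute zero.

Taken in electronic energy, the reaction energy is -90.3 kcal/mol in the trifluoromethyl member's case and -86.5 kcal/mol in the oxazol-2-yl member's; the difference comes to 3.8 kcal/mol, and the lower value belongs to the trifluoromethyl member.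

The trifluoromethyl member has a reaction energy of -85.6 kcal/mol in the zero-point-corrected energy, the oxazol-2-yl member one of -82.0 kcal/mol; the two differ by 3.6 kcal/mol, with the trifluoromethyl member the lower.

On paper, the oxazol-2-yl member's reaction forwards and the trifluoromethyl member's backwards add up to an exchange, whose energy is the oxazol-2-yl member's reaction energy less the trifluoromethyl member's.

On going from electronic energy to the zero-point-corrected energy the reaction energy of the trifluoromethyl member shifts by +4.7 kcal/mol, the one of the oxazol-2-yl member by +4.5 kcal/mol: the difference goes from +3.8 kcal/mol to +3.6 kcal/mol, a change of 0.2 kcal/mol.

For this class the count runs over 30 pairs, which draw on 34 reactions: a pair's difference changes by a median of 0.2 kcal/mol, against 5.5 kcal/mol for a reaction energy alone, both as sizes; in eight pairs out of ten the change is 0.4 kcal/mol or less; a lower member is named in electronic energy in 20 pairs; in the zero-point-corrected energy that member stays lower in 20, gives way in none, and the call is too close in none; this pair was itself counted.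

For one more pair from the class, estimate the difference in the zero-point-corrected energy by the one in electronic energy; eight times out of ten the two lie within 0.4 kcal/mol; in 20 of the 20 ranked pairs the lower member stays the same; single reaction energies are shifted at least twice as much, 5.5 kcal/mol against 0.2 kcal/mol in the median; the accuracy of the harmonic treatment is not what these counts test.

In this pair the difference changes by 0.2 kcal/mol, within the rule's 0.4 kcal/mol; in electronic energy as in the zero-point-corrected energy, the lower reaction energy belongs to the trifluoromethyl member.

How often such an estimate holds was counted on some computed cases of the class; for further cases it may hold less often.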